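Let us put the step on the board, `CO[C@H:5]1[C:7](=O)[CH:8]=[C:3]1c1cccc(F)c1>>CO/[CH:5]=[C:3](/c1cccc(F)c1)[CH:8]=[C:7]=O`, and start from its bonds. One bond has to break, C7-C5, the ring bond between the carbonyl carbon and the carbon that carries the methoxy group, and the drawing makes no new bond between atoms that were unbonded. The remaining changes are changes of order: C7-C8 rises to a double bond, C3-C5 rises to a double bond, and C8-C3 drops to a single bond. The carbons C3, C5, C7 and C8 make up the four-membered ring of the reactant, and on the right they form an open chain. The fluorophenyl ring stays on C3 and the methoxy group stays on C5.

As drawn, from left to right, this step is an electrocyclic ring opening of a cyclobutenone to a vinylketene.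

We take the saddle point and the minima on both sides from one optimisation, at B3LYP-D3(BJ)/def2-SVP, and each other level on our list is a single point on those geometries. Three questions go up on the board. How high is this saddle point above the reactant at each level? Where does the product lie against the reactant at each level? And by how much does each barrier differ from the one at the level of the geometries?

The level is B3LYP-D3(BJ)/def2-SVP in the gas phase and the energies are given in electronic energy, unless something else is named; a barrier is counted from the reactant at its lowest located minimum. For this step the calculation gives a barrier of 33.1 kcal/mol in electronic energy above the reactant at its lowest located minimum at B3LYP-D3(BJ)/def2-SVP in the gas phase. We begin the other levels with the two whose names stand nearest to the one of the geometries. The first of them yields a barrier of 33.4 kcal/mol in electronic energy above the reactant at its lowest located minimum at B3LYP/def2-SVP//B3LYP-D3(BJ)/def2-SVP in the gas phase. The second yields a barrier of 31.9 kcal/mol in electronic energy above the reactant at its lowest located minimum at B3LYP-D3(BJ)/def2-TZVP//B3LYP-D3(BJ)/def2-SVP in the gas phase. Two other names remain on our list. One comes out with a barrier of 36.1 kcal/mol in electronic energy above the reactant at its lowest located minimum at M06-2X/def2-TZVP//B3LYP-D3(BJ)/def2-SVP in the gas phase. The other comes out with a barrier of 34.5 kcal/mol in electronic energy above the reactant at its lowest located minimum at PBE0-D3(BJ)/def2-TZVP//B3LYP-D3(BJ)/def2-SVP in the gas phase.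

Now we turn to the two ends of the step, with the levels in the same order. We start from a reaction energy of -4.1 kcal/mol in electronic energy between the separate, relaxed molecules of the two sides at B3LYP-D3(BJ)/def2-SVP in the gas phase. Next on the board stands a reaction energy of -4.9 kcal/mol in electronic energy between the separate, relaxed molecules of the two sides at B3LYP/def2-SVP//B3LYP-D3(BJ)/def2-SVP in the gas phase. Beside it we write a reaction energy of -5.3 kcal/mol in electronic energy between the separate, relaxed molecules of the two sides at B3LYP-D3(BJ)/def2-TZVP//B3LYP-D3(BJ)/def2-SVP in the gas phase. The third single point brings a reaction energy of -3.9 kcal/mol in electronic energy between the separate, relaxed molecules of the two sides at M06-2X/def2-TZVP//B3LYP-D3(BJ)/def2-SVP in the gas phase. The list of reaction energies ends with a reaction energy of -0.7 kcal/mol in electronic energy between the separate, relaxed molecules of the two sides at PBE0-D3(BJ)/def2-TZVP//B3LYP-D3(BJ)/def2-SVP in the gas phase.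

That leaves the third question, and we go back to the barriers, entry by entry, against the level of the geometries. Going from B3LYP-D3(BJ)/def2-SVP to B3LYP/def2-SVP//B3LYP-D3(BJ)/def2-SVP, in electronic energy in the gas phase, moves the barrier, counted from the reactant at its lowest located minimum, by 0.3 kcal/mol, which counts as about the same. Next on the list, going from B3LYP-D3(BJ)/def2-SVP to B3LYP-D3(BJ)/def2-TZVP//B3LYP-D3(BJ)/def2-SVP, in electronic energy in the gas phase, lowers the barrier, counted from the reactant at its lowest located minimum, by 1.2 kcal/mol. For the third entry, going from B3LYP-D3(BJ)/def2-SVP to M06-2X/def2-TZVP//B3LYP-D3(BJ)/def2-SVP, in electronic energy in the gas phase, raises the barrier, counted from the reactant at its lowest located minimum, by 3.0 kcal/mol. Finally, going from B3LYP-D3(BJ)/def2-SVP to PBE0-D3(BJ)/def2-TZVP//B3LYP-D3(BJ)/def2-SVP, in electronic energy in the gas phase, raises the barrier, counted from the reactant at its lowest located minimum, by 1.4 kcal/mol.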